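`C[N+:3]([B-:8](F)(F)[CH2:1][C:4](c1ccco1)=[CH2:7])=[CH2:2]`

C7-C2 forms and C1-B8 breaks, and the drawing carries both: `C[N+:3]([B-:8](F)(F)[CH2:1][C:4](c1ccco1)=[CH2:7])=[CH2:2]>>C[N:3]([B:8](F)F)[CH2:2][CH2:7][C:4](c1ccco1)=[CH2:1]`. As drawn, from left to right, this step is a transfer of the allyl group from boron to the imine carbon within the adduct of an allylborane with an imine, over a ring of six, giving an aminoborane. The reactant is neutral overall and has two formal charges on neighbouring atoms: plus on N3 and minus on B8. N3 also bears a methyl group and a double bond to the methylene carbon C2. B8 also bears two fluorines and the methylene carbon C1. C1 is attached to C4, which bears a furan ring, joined through the ring carbon next to oxygen, and a double bond to the methylene end C7. Beside the two drawn changes at the start, three bonds differ in the product: N3-C2 drops to a single bond, C7-C4 drops to a single bond, and C4-C1 rises to a double bond. The product has neutral N3 and B8, with B8 bonded to two fluorines and N3. A two-carbon link through C2 and C7 joins N3 to C4, and C1 is now the methylene end of the double bond.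
The zero of every barrier is the reactant at its lowest located minimum; every structure stays as optimised in the gas phase; a solvent model changes the energy alone; the level is B3LYP-D3(BJ)/def2-SVP throughout, and the kind of energy is electronic. For this step a barrier of 10.6 kcal/mol in the gas phase stands beside one of 13.1 kcal/mol in a conductor-like polarizable continuum model of acetonitrile; that makes a shift of +2.5 kcal/mol. Across the 81 steps counted in this class, a median shift of +2.1 kcal/mol is found, and a span of +0.9 kcal/mol to +3.2 kcal/mol for eight of ten; this step, itself counted, lies within that span. Where a further step of this class comes in, the estimate of the barrier in the conductor-like model of acetonitrile is the value in the gas phase plus 2.1 kcal/mol, plus or minus 1.2 kcal/mol (so far does the span reach from its median); the margin speaks of the shift alone and leaves open whether the continuum model is right; with 1.2 kcal/mol of margin on 2.1 kcal/mol, eight cases of ten share the sign of the shift, while its size runs from +0.9 kcal/mol to +3.2 kcal/mol. With this step's own numbers the rule reads 10.6 kcal/mol plus 2.1 kcal/mol, or 12.7 kcal/mol; the barrier computed in the conductor-like model of acetonitrile is 13.1 kcal/mol; the gap, 0.4 kcal/mol, lies inside the margin; with nothing added the gap would be 2.5 kcal/mol. The transition state computed for this step is a boat.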